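Bonds to make and break, read off the drawing: `C[C:4](C)=[S+:1][O-:6].C[C:3]#[C:9]c1ccc(F)cc1>>C[C:4]1(C)[S:1][O:6][C:3](C)=[C:9]1c1ccc(F)cc1`. The step drawn here, read from left to right, is a 1,3-dipolar cycloaddition of a sulfine (a thiocarbonyl oxide) to an alkyne.

Two molecules stand on the reactant side. The sulfine `C[C:4](C)=[S+:1][O-:6]` is a chain of three heavy atoms at its reacting end, C4, S1 and O6, with a double bond C4-S1, a formal plus charge on S1 and a formal minus charge on O6. C4 carries two methyl groups. The alkyne `C[C:3]#[C:9]c1ccc(F)cc1` has a triple bond C9-C3, and its two ends differ: C3 carries a methyl group, C9 a para-fluorophenyl group.

One molecule stands on the product side, `C[C:3]1=[C:9](c2ccc(F)cc2)[C:4](C)(C)[S:1][O:6]1`. C4-C9 is a new bond, from the carbon end of the sulfine to the aryl-bearing alkyne carbon. O6-C3 is the other new bond, from the oxygen end of the sulfine to the methyl-bearing alkyne carbon. Two bonds form, and no pair of atoms bonded on the reactant side ends up unbonded. C4-S1 drops to a single bond. C9-C3, a triple bond on the reactant side, is a double bond on the product side. The new ring has five atoms, running C4, S1, O6, C3, C9 and closing back on C4. The product is drawn with no formal charges, S1 and O6 both neutral.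

Both reaction energies are taken between the separate, relaxed molecules of the two sides, the reactant side's energy being taken off the product side's; in this class two molecules become one; energies, geometries and harmonic frequencies alike come from B3LYP-D3(BJ)/def2-SVP, gas phase. In electronic energy the reaction energy is -55.7 kcal/mol, with zero-point energy -51.8 kcal/mol: this step's correction comes to +3.9 kcal/mol. The correction is a change in zero-point energy, the energy that every vibration keeps even at absolute zero: two molecules end as one, so free motion has turned into further vibrations, and the product side holds more zero-point energy. Over all 22,029 computed steps in which two molecules become one, whatever their class, none larger than 28 non-hydrogen atoms, the corrections centre on a median of +4.5 kcal/mol, with four in five between +3.4 kcal/mol and +5.6 kcal/mol; for a similar step of a class not counted here: add 4.5 kcal/mol to its electronic reaction energy; margin 1.1 kcal/mol. That margin comes from the classes counted, most of them cycloadditions, and holds less often outside them. +4.3 kcal/mol is the median correction of 679 counted steps of this one class; four in five of them lie from +3.8 kcal/mol to +4.8 kcal/mol; this step's own correction lies inside that range. Knowing the class sharpens the estimate: add 4.3 kcal/mol to the electronic reaction energy of a further step to reach the one with zero-point energy, margin 0.5 kcal/mol, that range's farthest reach from its median; what the margin covers is the correction's spread, not the error of a reaction energy. For this step the coarser estimate is -51.2 kcal/mol, the computed value -51.8 kcal/mol: 0.6 kcal/mol away, inside the coarser rule's margin of 1.1 kcal/mol. By the class's rule the estimate is -55.7 kcal/mol plus 4.3 kcal/mol, or -51.4 kcal/mol: a gap of 0.4 kcal/mol to the computed -51.8 kcal/mol, inside that rule's margin of 0.5 kcal/mol; here the class's rule comes nearer. A basis as small as def2-SVP describes oxidised sulfur poorly. On the same geometries the more reliable ωB97M-V/def2-TZVP gives this step an electronic reaction energy of -46.9 kcal/mol.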